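The reaction as drawn is `C1CC(/[CH:1]=[CH:2]\[CH2:3][SiH3:9])C1>>C1CC([C@@H:1]([SiH3:9])[CH:2]=[CH2:3])C1`. In the reactant, Si9 carries three hydrogens and one carbon, the methylene carbon C3. Next to C3 stands C2, which bears one hydrogen and is joined by a double bond to C1. C1 bears one hydrogen and the cyclobutyl group, a saturated ring of four carbons attached through one ring atom. The double bond is drawn cis: the cyclobutyl group on C1 and the methylene carbon C3 stand on the same side of it. As drawn, from left to right, this step is a 1,3-silyl shift of an allylsilane.

Two bonds at Si9 are involved: Si9-C1 forms and Si9-C3 breaks. Within the chain of three carbons, C2-C3 rises to a double bond and C1-C2 drops to a single bond. The three hydrogens on silicon stay on silicon, and the hydrogens on C1, C2 and C3 stay on their carbons. No hydrogen changes its atom. The bonds of the cyclobutyl ring stand outside the list of changing bonds, and its attachment to C1 appears in both structures. Neither side carries a formal charge, and both sides hold the same atoms, which makes the step an isomerisation.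

The product `[CH2:3]=[CH:2][C@H:1]([SiH3:9])C1CCC1` has a new silicon-carbon bond at C1, which now bears silicon, hydrogen, the cyclobutyl group and C2, and is drawn as a stereocentre of defined configuration. Its double bond is terminal, with C3 now a methylene end.

Geometries from B3LYP-D3(BJ)/def2-SVP; on them electronic energies in the gas phase, barriers from the reactant at its lowest located minimum. This step's barrier reads 51.4 kcal/mol at B3LYP-D3(BJ)/def2-SVP and 49.4 kcal/mol at ωB97M-V/def2-TZVP, a move by -2.0 kcal/mol. Eight of ten of the 135 steps of its class computed alike show a move between -2.7 kcal/mol and 0.0 kcal/mol, with a median of -1.4 kcal/mol: this step lies inside that span. What to allow for on a next step of this class computed alike: 1.4 kcal/mol around the barrier at B3LYP-D3(BJ)/def2-SVP with the class's median added, as in eight of ten or more of these steps. On this step itself 51.4 kcal/mol with the median added gives 50.0 kcal/mol, 0.6 kcal/mol from the 49.4 kcal/mol at ωB97M-V/def2-TZVP: within that allowance; with nothing added the two barriers lie 2.0 kcal/mol apart; this step is one of the 135 steps counted.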